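The forecaster saw the structures, the bonds that change, the level and the medium. It saw no number of the calculation. I start from the same drawing: `C=C/[C:8](c1cccnc1)=[CH:3]\[CH:7]=[CH:4]/[CH3:5]>>C=C[C@H:8](c1cccnc1)/[CH:3]=[CH:7]\[CH:4]=[CH2:5]`. I read it from left to right. C5 is a methyl carbon and it carries H5. From C5 a chain runs through C4, C7 and C3 to C8. C4-C7 and C3-C8 are drawn double on the left. C8 also bears a vinyl group and a pyridyl group. On the right the former H5 is bonded to C8, and C8 has four single bonds. So H5-C8 forms and H5-C5 breaks. C5-C4 rises to a double bond. C7-C3 rises to a double bond. C4-C7 drops to a single bond. C3-C8 drops to a single bond. The step drawn here, read from left to right, is a [1,5]-sigmatropic hydrogen shift.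

What could the forecaster make of this? It reasoned that C8 in the reactant would belong to one conjugated array with the vinyl group and the pyridyl ring. It reasoned that a saturated C8 would cut that array apart. The forecaster concluded that the step would cost energy. It inferred that the transition state would be late. The forecaster expected H5-C8 to be fairly short by then, and expected H5-C5 to be clearly stretched. It thought the vinyl and pyridyl groups would ease the barrier somewhat. It judged that the lost conjugation would outweigh that help. The forecaster guessed one figure for the barrier and one for each of the two bonds.

I turn to the calculation now. The saddle point comes with a single imaginary frequency of 1536i cm-1. I look at what that mode moves. Of the stretching of the two forming and breaking bonds in the imaginary mode, H5-C8 makes up 52%.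

Now the bond that breaks. It starts with H5-C5 at 1.10 Å at the reactant end of the path. The optimised saddle point has H5-C5 at 1.44 Å at the transition state. The forecast of 1.48 Å for H5-C5 was 0.04 Å too long, which counts as a hit.

Now the bond that forms. In the calculation the saddle point has H5-C8 at 1.45 Å. The forecast of 1.38 Å for H5-C8 was 0.07 Å too short, which counts as a hit. At the other side of the path I find H5-C8 at 1.10 Å at the product end of the path.

That is the geometry. The height comes next. Energies are given in electronic energy at ωB97M-V/def2-TZVP//B3LYP-D3(BJ)/def2-SVP in the gas phase and a barrier is counted from the reactant at its lowest located minimum, unless something else is named. Where does the product lie? The calculation gives a reaction energy of 7.1 kcal/mol between the reactant and the product, each at its lowest located minimum, in electronic energy at ωB97M-V/def2-TZVP//B3LYP-D3(BJ)/def2-SVP in the gas phase. How high is the saddle point above the start? One set of structures, the saddle point and the minima on both sides as optimised at B3LYP-D3(BJ)/def2-SVP, gives a barrier in electronic energy above the reactant at its lowest located minimum in the gas phase of 40.9 kcal/mol at B3LYP-D3(BJ)/def2-SVP, 42.1 kcal/mol at B3LYP-D3(BJ)/def2-TZVP, 39.8 kcal/mol at PBE0-D3(BJ)/def2-TZVP, 41.6 kcal/mol at ωB97X-D/def2-SVP and 42.5 kcal/mol at ωB97M-V/def2-TZVP. The blind forecast of 39.0 kcal/mol for the barrier in electronic energy above the reactant at its lowest located minimum at ωB97M-V/def2-TZVP//B3LYP-D3(BJ)/def2-SVP in the gas phase was 3.5 kcal/mol too low.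

What remains is the look of the transition state. I need a scale for that. Bond orders are Wiberg bond orders in the IAO basis and charges are IAO charges, at B3LYP-D3(BJ)/def2-SVP. I begin with the two bonds to the hydrogen. The saddle point shows H5-C8 with a bond order of 0.44 at the transition state and H5-C5 with a bond order of 0.45. Along the carbon frame I read C5-C4 with a bond order of 1.44 and C7-C3 with a bond order of 1.55. The remaining pair of the frame shows C4-C7 with a bond order of 1.37 and C3-C8 with a bond order of 1.23.

Does charge move? The migrating hydrogen shows a charge of 0.14 e on H5 at the reactant end of the path and a charge of 0.14 e on H5 at the transition state. The carbon it leaves shows a charge of -0.39 e on C5 at the reactant end of the path and a charge of -0.34 e on C5 at the transition state. The carbon it reaches shows a charge of -0.01 e on C8 at the reactant end of the path and a charge of -0.08 e on C8 at the transition state.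

How does the hydrogen travel? The path runs in one stage, and along the path H5-C5 and H5-C8 change together. I note a synchronicity of 0.95 at the transition state.

How far has each bond come? Take the forming one: H5-C8 has covered 48% of the way to its product bond order at the transition state. For the breaking one, H5-C5 has covered 53% of the way to its product bond order. The two forming and breaking bonds have made 51% of their change in bond order on average. The blind forecast that the transition state would be late does not hold: this is a central transition state.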